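On seeing `N([C@H](C(=O)O)CCN(O)C)C(=O)c1ccc(cc1)-[c:5]1[n:11][n:8][c:3](C)[n:2][n:4]1.C1C[C@H]2[CH:6]=[CH:9][C@@H]1C2>>c1c(C(N[C@H](C(O)=O)CCN(O)C)=O)ccc(c1)[C@:5]12[N:4]=[N:2][C@@:3]([N:8]=[N:11]2)([C@@H:9]2[C@@H]3C[C@@H](CC3)[C@H:6]12)C`, the forecaster reasoned that the low-lying acceptor orbital of the tetrazine ring would make this addition an easy one. The forecaster had the structures, the changing bonds, the method and the questions, but no number.

The reaction is a cycloaddition of an alkene to a tetrazine, as far as the bicycle that still holds nitrogen.

What changes in the drawing? C3 carries the methyl group, and C5 carries the benzene ring with the amide in its para position. C6 and C9 are the doubly bonded carbons of the norbornene. C5-C6 and C3-C9 form. C6-C9 drops to a single bond, and N8-N11 and N4-N2 rise to double bonds. N11-C5, C5-N4, C3-N8 and C3-N2 are drawn as single bonds in the product.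

What of the barrier? The forecaster judged that the methyl group would donate only weakly. It reasoned that the aryl group would be only a modest acceptor despite its para amide. The forecaster concluded that this tetrazine would be less reactive than a bare or pyridyl-substituted one. It thought that substitution at both reacting ring carbons would add some cost. It also argued that the attraction between the bound partners would be given up in part, so that the barrier would be higher than one counted from separated partners. From these points the forecaster guessed a value.

And the new bonds? The forecaster expected an early transition state, with both bonds long and nearly equal. The forecaster reasoned that pyramidalizing C5 would cost conjugation with the benzene ring. It reasoned that the aryl group could also stabilize charge building up at C5 if the alkene attacked the methyl-bearing carbon first. It concluded that C3-C9 would be the shorter at the transition state and C5-C6 the longer.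

The neural network potential OrbMol v2 supplied both energies and geometries. The potential was built to copy ωB97M-V with def2-TZVPD. Geometries and energies both carry a correction from a small network trained on similar steps at the potential's target DFT level. As to energies, counting starts at the two partners' complex, with gas-phase electronic energy.

What does the step yield in energy? The calculation puts it at an energy of reaction of -22.0 kcal/mol, between the path's two minima.

How high is the transition state? The climb comes out as a barrier of 15.2 kcal/mol. The blind guess of 15.0 kcal/mol for the barrier came out 0.2 kcal/mol too low. The barrier is counted from a single conformer and arrangement of the partners, and a lower one is not ruled out.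

Next come the bonds themselves. GFN2-xTB yielded charges and Wiberg bond orders. The new bonds stand as C5-C6 with a bond order of 0.26 at the transition state and C3-C9 with a bond order of 0.30. The alkene carbons show C6-C9 with a bond order of 1.52. Around C5 the ring has N11-C5 with a bond order of 1.22 and C5-N4 with a bond order of 1.26. Around C3 it has C3-N8 with a bond order of 1.22 and C3-N2 with a bond order of 1.25. Between the nitrogens stand N8-N11 with a bond order of 1.56 and N4-N2 with a bond order of 1.51.

What remains is the length of the new bonds. They come to a C5-C6 distance of 1.56 Å at the product end of the path and a C3-C9 distance of 1.55 Å at the end of the path. The computed saddle point shows C3-C9 measuring 2.15 Å. The forecast of 2.21 Å for C3-C9 came out 0.06 Å too long. The other new bond shows C5-C6 at 2.20 Å in the transition state. The forecast of 2.28 Å for C5-C6 lay 0.08 Å too long.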